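Which bonds have to be made and broken in `C[C:10]#[N+:6][CH-:4]/[CH:1]=[C:8](/C(F)(F)F)[CH3:2]>>C/[CH:10]=[N:6]/[CH:4]=[CH:1]\[C:8](C(F)(F)F)=[CH2:2]`?

The H2-C10 bond has to be made, and the H2-C2 bond has to be broken. As drawn, from left to right, this step is a [1,6] shift of hydrogen from a methyl group, cis to the dipole on the far carbon of the vinyl group, to the nitrile carbon of a C-vinyl nitrile ylide, giving a 2-azatriene.

Let us start with the reactant on the left, a nitrile ylide. C10, the nitrile carbon, carries a methyl group and is triply bonded to its nitrogen, N6. N6 bears a formal positive charge, and C4 bears a formal negative charge and one hydrogen. C4 is joined by a single bond to C1, and C1 has one hydrogen and a double bond to C8. C8 carries the trifluoromethyl group and the methyl group whose carbon is C2, and H2 is one of the three hydrogens on C2.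

Now look at the product on the right. H2 passes from C2 to C10, and C10 then holds its methyl group, the former H2 and a double bond to N6. The chain runs from C10 through N6, C4, C1 and C8 to C2, and the formal charges on N6 and C4 are gone. C2 is now a methylene end. C2-C8 rises to a double bond. C1-C4 also rises to a double bond, and C8-C1 drops to a single bond.

By reaction energy is meant the difference between the reactant and the product, each at its lowest located minimum; the comparison is of electronic energies in the gas phase; one set of geometries, optimised at B3LYP-D3(BJ)/def2-SVP, serves both levels. This step's reaction energy reads -16.6 kcal/mol at B3LYP-D3(BJ)/def2-SVP and -21.8 kcal/mol at ωB97M-V/def2-TZVP: a shift of -5.2 kcal/mol. Within the class, over 166 counted steps, the shift has a median of -4.0 kcal/mol, eight of ten from -5.5 kcal/mol to -2.6 kcal/mol; among those counted, this step lies inside that span. On a further step of the class, take 4.0 kcal/mol off the value at B3LYP-D3(BJ)/def2-SVP, and the result estimates that step's reaction energy at ωB97M-V/def2-TZVP, with a margin of 1.5 kcal/mol, that span's farthest reach from its median; that margin is on the change of level alone. For this step the rule yields -16.6 kcal/mol less 4.0 kcal/mol, that is -20.6 kcal/mol; the calculation at ωB97M-V/def2-TZVP has -21.8 kcal/mol, a gap of 1.2 kcal/mol, inside the margin; without the median shift the two values lie 5.2 kcal/mol apart.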